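What sits on the reacting atoms of this step, `CC(=O)N/[CH:4]=[CH:6]\[O:9][CH2:2]/[CH:8]=[CH:1]/C>>CC(=O)N[C@H:4]([C@H:1](C)[CH:8]=[CH2:2])[CH:6]=[O:9]`? You can read it from the left side: an acetylamino group stands on C4, attached through its nitrogen, and a methyl group stands on C1.

As drawn, from left to right, this step is a Claisen-type [3,3]-sigmatropic rearrangement of an allyl vinyl or allyl aryl ether, sulfide or amine.

What kind of molecule is the reactant? It is an open-chain ether, and O9 is its ether oxygen. On one side, O9 is joined to C6, which carries the C4-C6 double bond. On the other, O9 is joined to the methylene carbon C2, and C2 carries C8, the inner carbon of the C8-C1 double bond.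

Which bonds change? C4-C1 forms and O9-C2 breaks. C6-O9 rises to a double bond, and so does C2-C8. C4-C6 drops to a single bond, and C8-C1 drops to a single bond.

What is new in the product, `[CH2:2]=[CH:8][C@@H:1](C)[C@H:4]([CH:6]=[O:9])NC(C)=O`? C6 and O9 are now an aldehyde group on C4, and C1 bears a vinyl group ending in C2. C4 and C1 are both drawn as stereocentres.

The two barriers are taken from the reactant at its lowest located minimum; one level serves throughout, B3LYP-D3(BJ)/def2-SVP in the gas phase, for geometries and harmonic frequencies too; in this class one molecule passes through the saddle point.

No vibration is ever at rest; what all of them keep at absolute zero is the zero-point energy, and its change enters the barrier.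

In electronic energy the barrier is 21.7 kcal/mol, with zero-point energy 20.2 kcal/mol: this step's correction comes to -1.5 kcal/mol.

2,211 steps of the class are counted: their median correction is -1.4 kcal/mol, and four of five run from -1.8 kcal/mol to -0.9 kcal/mol; this step's correction lies inside that range.

A margin of 0.5 kcal/mol around the electronic barrier less 1.4 kcal/mol took in at least four in five of these steps: keep it for a further step.

On this step the rule predicts 20.3 kcal/mol, the calculation finds 20.2 kcal/mol, 0.1 kcal/mol away, inside the margin.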